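Notes on this pair, bromo member then hydrogen member: `Br[C:3]#[N+:7][O-:8].C[C:4]1=[CH:5]C1>>C[C@:4]12C[C@H:5]1[O:8][N:7]=[C:3]2Br` and `[CH:3]#[N+:7][O-:8].C[C:4]1=[CH:5]C1>>C[C@@:4]12C[C@@H:5]1[O:8][N:7]=[CH:3]2`. The pair shown is made of two reactions of a single class: from left to right as drawn, a 1,3-dipolar cycloaddition of a nitrile oxide to an alkene each time.

Both members use the same alkene, `C[C:4]1=[CH:5]C1`: a three-membered carbon ring with the double bond C4-C5 and a methyl group on C4. On the left of each arrow, that alkene stands beside a nitrile oxide, with C3 triple-bonded to N7 and O8 attached to N7, a formal plus on N7 and a formal minus on O8. On the right stands one bicyclic molecule: a ring of five atoms, C3, C4, C5, O8 and N7, sharing C4-C5 with the three-membered ring. Two new bonds: C3-C4 and O8-C5. C4-C5 drops to a single bond, and C3-N7, triple on the left, is double on the right. No bond is gone outright, but the formal charges on N7 and O8 are gone. The one changed group is bromine in the bromo member, hydrogen in the hydrogen member. On both sides it stands directly on C3, an atom whose bonds change.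

The structures of reactants and products were optimised once, in the gas phase, and both media use them; neither the kind of energy nor the level changes: each number is an electronic reaction energy at B3LYP-D3(BJ)/def2-SVP; either member's reaction energy is a difference between the separate, relaxed molecules of the two sides: right-hand side less left-hand side; which member has the lower, that is the more negative, reaction energy is said only for differences above 1.0 kcal/mol. In the gas phase the bromo member shows a reaction energy of -73.8 kcal/mol, the hydrogen member one of -65.5 kcal/mol, so that the bromo member lies 8.3 kcal/mol lower. In a conductor-like polarizable continuum model of toluene, -74.3 kcal/mol is computed as the reaction energy of the bromo member, -65.7 kcal/mol as that of the hydrogen member, so that the bromo member lies 8.6 kcal/mol lower. On paper, the hydrogen member's reaction forwards and the bromo member's backwards add up to an exchange, whose energy is the hydrogen member's reaction energy less the bromo member's. The shifts from the gas phase to the conductor-like model of toluene are -0.5 kcal/mol (the bromo member) and -0.2 kcal/mol (the hydrogen member); that takes the difference from +8.3 kcal/mol to +8.6 kcal/mol: a change of 0.3 kcal/mol. For this class the count runs over 865 pairs, which draw on 961 reactions: a pair's difference changes by a median of 0.3 kcal/mol, against 0.4 kcal/mol for a reaction energy alone, both as sizes; in eight pairs out of ten the change is 0.7 kcal/mol or less; of 624 pairs with a lower member in the gas phase, that member is still the lower in the conductor-like model of toluene in 589, the other one in none, and the call is too close in 35; this pair is part of that count. In the case of one more pair from this class, carry the difference in the gas phase over unchanged; eight times out of ten the difference in the conductor-like model of toluene lies within 0.7 kcal/mol of that; in 589 of the 624 ranked pairs the lower member stays the same; the 0.3 kcal/mol of a difference compares with 0.4 kcal/mol for a reaction energy on its own: larger, though not double; agreement between the two settings is counted; the accuracy of the continuum model is a separate matter. Held against that rule, this pair's difference changes by 0.3 kcal/mol, within the rule's 0.7 kcal/mol; the bromo member stays the lower member, in the gas phase and in the conductor-like model of toluene.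

How often such an estimate holds was counted on some computed cases of the class; for further cases it may hold less often.

With the geometries unchanged, a better level, ωB97M-V/def2-TZVP, gives gas-phase reaction energies of -81.2 kcal/mol for the bromo member and -71.8 kcal/mol for the hydrogen member.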